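What sits on the reacting atoms? The drawing has to answer that before anything else: `CC(C)(C)[S:5][O:6][CH2:2][C:8]#[C:4]C(F)(F)F>>CC(C)(C)[S@@:5](=[O:6])[C:4](C(F)(F)F)=[C:8]=[CH2:2]`. A tert-butyl group stands on S5, O6 joins S5 to the methylene carbon C2, C2 is bound to the alkyne carbon C8, and the trifluoromethyl group stands on the other alkyne carbon, C4. In the product, C4 carries S5 and the trifluoromethyl group, and C8 is the central allene carbon between C4 and C2.

As drawn, from left to right, this step is a [2,3]-sigmatropic rearrangement of a propargylic sulfenate to an allenyl sulfoxide.

Which bonds have to change? C4-S5 forms and C2-O6 breaks. C8-C2 rises to a double bond, C4-C8 drops to a double bond, and O6-S5 rises to a double bond. At the transition state the reacting atoms form a ring of five atoms.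

What should such a step cost? The forecaster reasoned that the shift needs no charged intermediate and no radical. It thought a cyclic reorganisation over a short chain should pass with ease. It expected the trifluoromethyl group on C4 to polarise the triple bond and make the transition state cheaper. And what of the energy at the end of the step? The forecaster judged the sulfenate sulfur-oxygen bond weak and the sulfinyl sulfur-oxygen bond strong. It expected that exchange to push the step firmly downhill despite the cost of forming an allene.

Before any number is trusted, one must ask what is being counted. Here the level is ωB97M-V/def2-TZVP//B3LYP-D3(BJ)/def2-SVP in the gas phase, energies are told in electronic energy and a barrier is measured from the reactant at its lowest located minimum, save where something else is named.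

How high, then, is the saddle point in the plainest measure? The calculation gives a barrier that comes to 13.3 kcal/mol in electronic energy above the reactant at its lowest located minimum at ωB97M-V/def2-TZVP//B3LYP-D3(BJ)/def2-SVP in the gas phase. The blind forecast of 15.0 kcal/mol for the barrier in electronic energy above the reactant at its lowest located minimum at ωB97M-V/def2-TZVP//B3LYP-D3(BJ)/def2-SVP in the gas phase came out 1.7 kcal/mol too high, which counts as a hit.

Is that the one number to quote? Zero-point energy is the vibrational energy that a molecule keeps in its lowest vibrational state. Once it is counted, the step carries a barrier that comes to 12.2 kcal/mol in electronic energy with zero-point energy above the reactant at its lowest located minimum at ωB97M-V/def2-TZVP//B3LYP-D3(BJ)/def2-SVP in the gas phase. What about enthalpy? Here the step shows a barrier that comes to 11.6 kcal/mol in enthalpy above the reactant at its lowest located minimum at ωB97M-V/def2-TZVP//B3LYP-D3(BJ)/def2-SVP in the gas phase. And free energy? The harmonic treatment brings a barrier that comes to 14.8 kcal/mol in free energy (harmonic, 1 atm) above the reactant at its lowest located minimum at ωB97M-V/def2-TZVP//B3LYP-D3(BJ)/def2-SVP in the gas phase. The low modes deserve a separate question, and for them the step comes with a barrier that comes to 13.5 kcal/mol in free energy (low modes after Grimme, 1 atm) above the reactant at its lowest located minimum at ωB97M-V/def2-TZVP//B3LYP-D3(BJ)/def2-SVP in the gas phase. Which standard state is meant also has to be asked, and the answer there is a barrier that comes to 13.5 kcal/mol in free energy (low modes after Grimme, 1 M) above the reactant at its lowest located minimum at ωB97M-V/def2-TZVP//B3LYP-D3(BJ)/def2-SVP in the gas phase.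

Where does the step lead? The path ends with a 0.7 kcal/mol reaction energy in electronic energy between the minima at the two ends of the path at B3LYP-D3(BJ)/def2-SVP in the gas phase. The path also shows a -6.5 kcal/mol reaction energy in electronic energy between the minima at the two ends of the path at ωB97M-V/def2-TZVP//B3LYP-D3(BJ)/def2-SVP in the gas phase. The two species show a -6.6 kcal/mol reaction energy in electronic energy between the reactant and the product, each at its lowest located minimum at ωB97M-V/def2-TZVP//B3LYP-D3(BJ)/def2-SVP in the gas phase. The blind forecast of -22.0 kcal/mol for the reaction energy in electronic energy between the reactant and the product, each at its lowest located minimum at ωB97M-V/def2-TZVP//B3LYP-D3(BJ)/def2-SVP in the gas phase came out 15.4 kcal/mol too low.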